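`c1ccc([C@H:4]2[CH:9]=[C:5](c3ccco3)[CH2:7][N:3]=[N:8]2)cc1`

Take the bonds among C7, N3, N8, C4, C9 and C5 in `c1ccc([C@H:4]2[CH:9]=[C:5](c3ccco3)[CH2:7][N:3]=[N:8]2)cc1>>c1ccc(/[CH:4]=[CH:9]\[C:5](c2ccco2)=[CH2:7])cc1.[N:3]#[N:8]`: which of them have to be made, and which have to be broken? The step drawn here, read from left to right, is a retro-Diels-Alder loss of dinitrogen from a 3,6-dihydropyridazine to a diene.

Start with the reactant. It holds a six-membered ring of four carbons and two nitrogens: C4, C9, C5, C7, N3 and N8 in that sequence round the ring, with N8 bonded to C4. The ring has two double bonds, C5-C9 and N8-N3. What sits on each ring atom? C4 carries a hydrogen and a phenyl group, and it is the one stereocentre of the molecule as drawn. C9 carries a hydrogen. C5 carries a furyl group, joined through the furan carbon next to the oxygen. C7 is a methylene carbon with two hydrogens, and the two nitrogens carry nothing beyond their ring bonds.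

Which bonds go? Two break: C7-N3 and C4-N8. Both are carbon-nitrogen single bonds, and their two nitrogens are neighbours, so those atoms leave as one molecule. No bond is made between atoms that were unbonded in the reactant; every other change is one of bond order. C5-C9 drops to a single bond. C7-C5 rises to a double bond, and so does C9-C4. N8-N3, drawn double in the ring, is a triple bond in the dinitrogen.

What stands on the other side? The ring is gone, and an open chain of four carbons has two new double bonds, C9-C4 and C7-C5. C4 now bears its phenyl group on a double bond drawn Z and is no longer a stereocentre, and C7 is a methylene end.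

Both barriers are electronic energies in the gas phase, counted from the reactant at its lowest located minimum, on geometries from B3LYP-D3(BJ)/def2-SVP. From B3LYP-D3(BJ)/def2-SVP to ωB97M-V/def2-TZVP this step's barrier goes from 9.7 kcal/mol to 15.7 kcal/mol: by +6.0 kcal/mol. For that change the class's median is +3.3 kcal/mol over 326 steps computed alike; eight of ten lie between +2.5 kcal/mol and +4.4 kcal/mol; this step lies over the upper end of that span. In eight of ten or more of these steps the class's median, added to the barrier at B3LYP-D3(BJ)/def2-SVP, gave the barrier at ωB97M-V/def2-TZVP to within 1.1 kcal/mol: on a next step of the class computed alike allow for that much. For this step the sum did not come within the allowance: 13.0 kcal/mol, 2.7 kcal/mol from its barrier at ωB97M-V/def2-TZVP.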